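Start with the ring of six atoms that the reacting atoms form at the saddle point of this step: `N[C:7](C[CH:2]([OH:3])[CH3:1])=[O:5]>>N[C:7](C[CH:2]=[O:3])([OH:5])[CH3:1]`. Which atoms are they? Read them off the labels and you get C1, C2, O3, H3, O5 and C7. Now walk round that ring with me. C1 is bonded to C2 on the left of the arrow and to C7 on the right, so C2-C1 breaks and C1-C7 forms. H3 moves from O3 to O5, so O3-H3 breaks and O5-H3 forms. In the same step, C2-O3 rises to a double bond and C7-O5 drops to a single bond. Count them: two bonds form, two break.

The saddle point and the minima on both sides were optimised at B3LYP-D3(BJ)/def2-SVP in the gas phase, and every other level you meet here is a single point on those geometries. What does a change of level do to the barrier of this one saddle point? And how high is that barrier at each level? Energies are given in electronic energy at B3LYP-D3(BJ)/def2-SVP in the gas phase, unless something else is named, and a barrier is counted from the minimum at the reactant end of the path.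

Begin with the level that keeps the basis set of the geometry's own level. The calculation finds that going from B3LYP-D3(BJ)/def2-SVP to B3LYP/def2-SVP//B3LYP-D3(BJ)/def2-SVP, in electronic energy in the gas phase, raises the barrier, counted from the minimum at the reactant end of the path, by 1.7 kcal/mol. What about a level where functional and basis set both differ? The computed single points show that going from B3LYP-D3(BJ)/def2-SVP to ωB97M-V/def2-TZVP//B3LYP-D3(BJ)/def2-SVP, in electronic energy in the gas phase, raises the barrier, counted from the minimum at the reactant end of the path, by 4.5 kcal/mol.

Now you can have the barriers themselves, starting from the geometry's own level and then in the order you have just met. With the saddle point and the minima on both sides kept as optimised at B3LYP-D3(BJ)/def2-SVP, the barrier in electronic energy above the minimum at the reactant end of the path in the gas phase comes to 74.5 kcal/mol at B3LYP-D3(BJ)/def2-SVP, 76.1 kcal/mol at B3LYP/def2-SVP and 78.9 kcal/mol at ωB97M-V/def2-TZVP.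

And the two ends of the path, how do they lie? For the step as a whole, the calculation has a 23.4 kcal/mol reaction energy in electronic energy between the minima at the two ends of the path at B3LYP-D3(BJ)/def2-SVP in the gas phase. Beside it stands a 23.9 kcal/mol reaction energy in electronic energy between the minima at the two ends of the path at B3LYP/def2-SVP//B3LYP-D3(BJ)/def2-SVP in the gas phase. And the third value is a 21.2 kcal/mol reaction energy in electronic energy between the minima at the two ends of the path at ωB97M-V/def2-TZVP//B3LYP-D3(BJ)/def2-SVP in the gas phase.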